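`C[Si](C)(C)[N:4]=[N+:6]=[N-:5].N#C[CH:3]=[CH2:2]>>C[Si](C)(C)[N:4]1[N:6]=[N:5][C@@H:3](C#N)[CH2:2]1`

`FC(F)(F)c1ccc([N:4]=[N+:6]=[N-:5])cc1.N#C[CH:3]=[CH2:2]>>N#C[C@H:3]1[N:5]=[N:6][N:4](c2ccc(C(F)(F)F)cc2)[CH2:2]1`

The pair shown is made of two reactions of a single class: from left to right as drawn, a 1,3-dipolar cycloaddition of an azide to an alkene each time.

Same in both members: the partner is the alkene with the cyano group on C3 and a methylene end at C2, and the azide chain runs N4, N6, N5, with N5 as the free end and N4 carrying the group that varies. On the left of each reaction stand that azide and that alkene as separate molecules. On the right stands one molecule, with a ring of five atoms running N4, N6, N5, C3, C2.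

The right-hand side has two bonds that the left-hand side has not: N4-C2 forms and N5-C3 forms. N4-N6 drops to a single bond, and C2-C3 drops to a single bond. The formal plus on N6 and the formal minus on N5 of the left-hand side are absent from the right-hand side.

The changed group sits on N4 on both sides, so directly on an atom whose bonds change. In the trimethylsilyl member, a silicon atom bearing three methyl groups is bonded to N4, in the azide on the left and in the ring on the right. In the 4-(trifluoromethyl)phenyl member, a phenyl ring takes that place: one of its carbons is bonded to N4, and the trifluoromethyl group stands on the ring carbon opposite it, off the atoms whose bonds change and off their neighbours.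

One definition serves both members: right-hand side less left-hand side, taken between the separate, relaxed molecules of the two sides; structures are not part of the comparison: reactants and products are those of B3LYP-D3(BJ)/def2-SVP, and so are the harmonic frequencies; the level B3LYP-D3(BJ)/def2-SVP and the gas phase are common to the four reaction energies; a difference of 1.0 kcal/mol or less is too close to call; above that, the lower reaction energy is the more negative or less positive one; in the free energies the temperature is 298.15 K and each molecule is an ideal gas at 1 atm; both reactions join two molecules into one; the entropy lost with the free motion of two molecules enters only the free energy, with a plus sign.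

In electronic energy the reaction energy of the trimethylsilyl member is -16.4 kcal/mol and that of the 4-(trifluoromethyl)phenyl member -22.4 kcal/mol, so that the 4-(trifluoromethyl)phenyl member lies 6.0 kcal/mol lower.

The reaction energies in free energy are 0.0 kcal/mol (the trimethylsilyl member) and -5.5 kcal/mol (the 4-(trifluoromethyl)phenyl member): the 4-(trifluoromethyl)phenyl member is lower in reaction energy by 5.5 kcal/mol.

Subtracting the trimethylsilyl member's reaction energy from the 4-(trifluoromethyl)phenyl member's gives the energy of a formal exchange: the 4-(trifluoromethyl)phenyl member's reaction forwards, the trimethylsilyl member's backwards.

On going from electronic energy to free energy the reaction energy of the trimethylsilyl member shifts by +16.4 kcal/mol, the one of the 4-(trifluoromethyl)phenyl member by +16.9 kcal/mol: the difference goes from -6.0 kcal/mol to -5.5 kcal/mol, a change of 0.5 kcal/mol.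

The count for this class covers 490 pairs built from 505 reactions: a reaction energy shifts by 17.6 kcal/mol in the median, a difference by 0.4 kcal/mol (sizes only); eight in ten differences change by 0.7 kcal/mol at most; for the 350 pairs that can be ranked in electronic energy, the ranking in free energy is the same in 320, reversed in 1 and too close to call in 29; that count includes this pair.

Looking ahead to the next pair of this class, estimate the difference in free energy by the one in electronic energy; eight times out of ten the two lie within 0.7 kcal/mol; of the 350 ranked pairs the ranking survives in 320; single reaction energies are shifted at least twice as much, 17.6 kcal/mol against 0.4 kcal/mol in the median; whether the harmonic treatment is right in itself, these counts do not say.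

Held against that rule, this pair's difference changes by 0.5 kcal/mol, within the rule's 0.7 kcal/mol; and the 4-(trifluoromethyl)phenyl member keeps the lower reaction energy from electronic energy to free energy.

How often such an estimate holds was counted on some computed cases of the class; for further cases it may hold less often.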